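`CO[CH2:5][O:1][N:6](C)N(C)C`

A methoxy group stands on the methylene carbon C5, and a methyl and a dimethylamino group stand on N6, in the step drawn as `CO[CH2:5][O:1][N:6](C)N(C)C>>CO[CH2:5][N+:6](C)(N(C)C)[O-:1]`. Sorted by what happens to the bonds, this step stands with steps that start from one molecule, from two public data sets, recomputed at one level, in which likewise a carbon-nitrogen bond forms and a carbon-oxygen bond breaks. The class takes in which changing bonds share an atom and leaves out all else in a structure; in size the members go up to 10 non-hydrogen atoms.

The reactant is one uncharged, acyclic molecule with single bonds throughout, and the reacting atoms form a connected run of three: C5 is bonded to O1, and O1 is bonded to N6. C5 has two oxygen neighbours, the methoxy oxygen and O1, and it carries two hydrogens. O1 has two neighbours, C5 and N6, and bears no formal charge. N6 has three neighbours, counting O1, and bears no formal charge either; it belongs to a pair of bonded nitrogens, the other being the dimethylamino nitrogen. Two bonds change: C5-O1 breaks and C5-N6 forms, in the same step, so C5 exchanges O1 for N6 as a bonding partner. In the product the methoxymethyl group stands on N6, which now bears four substituents and a formal positive charge; O1 is bonded to N6 alone and bears a formal negative charge, and the two charges cancel over the molecule.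

Both barriers count from the minimum at the reactant end of the path, at B3LYP-D3(BJ)/def2-SVP, with geometries and harmonic frequencies of that level, as an ideal gas at 298.15 K and 1 atm; in this class one molecule passes through the saddle point. A free energy of activation holds more than the electronic barrier: the changes in zero-point energy and thermal enthalpy, and the entropy change times minus the temperature. A correction of -0.6 kcal/mol leads from this step's barrier of 68.6 kcal/mol in electronic energy to 68.0 kcal/mol in free energy. -1.6 kcal/mol is the median correction over 111 of the class's steps, and -2.4 kcal/mol to -0.5 kcal/mol holds four in five of them; the step told here lies inside that range. With 1.6 kcal/mol taken off, the electronic barrier met the barrier in free energy within 1.1 kcal/mol in at least four of five counted steps; the same serves for a further step of the class. Here: 67.0 kcal/mol with the median correction, 68.0 kcal/mol by the calculation: 1.0 kcal/mol apart, inside the margin.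

How often such an estimate holds was counted on some computed cases of the class; for further cases it may hold less often.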